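`C=[CH:4][O:9]/[N:1]=[N:3]/N`

Two bonds carry this step: C4-N3 forms and C4-O9 breaks. In the reactant `C=[CH:4][O:9]/[N:1]=[N:3]/N` the vinyl carbon C4 hangs on O9, which is joined to N1, and N1 is double-bonded to N3. In the product `C=[CH:4][N:3](N)[N:1]=[O:9]` the same carbon is attached to N3, next to the amino group that N3 already bore.

What happens to the atoms in between? As drawn, O9-N1 rises to a double bond, and N1-N3 drops to a single bond. The vinyl group thus moves from one end of the chain O9, N1, N3 to the other end.

What shape does the saddle point take? The reacting atoms C4, O9, N1 and N3 form a ring of four atoms there.

How high is the climb to that ring? A convention comes before any energy: the level is B3LYP-D3(BJ)/def2-SVP in the gas phase and the energies are given in electronic energy, unless something else is named; a barrier is counted from the minimum at the reactant end of the path. For the geometry's own level the calculation finds a barrier in electronic energy above the minimum at the reactant end of the path at B3LYP-D3(BJ)/def2-SVP in the gas phase that comes to 49.5 kcal/mol.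

Where does the product lie against the reactant? The two minima are separated by a -1.1 kcal/mol reaction energy in electronic energy between the minima at the two ends of the path at B3LYP-D3(BJ)/def2-SVP in the gas phase.

What do other levels say of the same structures? All three structures stay as they were optimised, and each further level only evaluates the energy anew on them.

Take M06-2X/def2-TZVP to begin with. The answer here is a barrier in electronic energy above the minimum at the reactant end of the path at M06-2X/def2-TZVP//B3LYP-D3(BJ)/def2-SVP in the gas phase that comes to 53.8 kcal/mol. As for the shift, in electronic energy in the gas phase, the change from B3LYP-D3(BJ)/def2-SVP to M06-2X/def2-TZVP//B3LYP-D3(BJ)/def2-SVP raises the barrier, counted from the minimum at the reactant end of the path, by 4.3 kcal/mol. Between the two minima this level has a 1.6 kcal/mol reaction energy in electronic energy between the minima at the two ends of the path at M06-2X/def2-TZVP//B3LYP-D3(BJ)/def2-SVP in the gas phase.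

Then comes ωB97M-V/def2-TZVP, with the same questions. The computed result is a barrier in electronic energy above the minimum at the reactant end of the path at ωB97M-V/def2-TZVP//B3LYP-D3(BJ)/def2-SVP in the gas phase that comes to 50.6 kcal/mol. For the two ends of the path it has a 0.9 kcal/mol reaction energy in electronic energy between the minima at the two ends of the path at ωB97M-V/def2-TZVP//B3LYP-D3(BJ)/def2-SVP in the gas phase. Against the geometry's own level, in electronic energy in the gas phase, the change from B3LYP-D3(BJ)/def2-SVP to ωB97M-V/def2-TZVP//B3LYP-D3(BJ)/def2-SVP raises the barrier, counted from the minimum at the reactant end of the path, by 1.1 kcal/mol.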